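`O[CH:1]=[CH2:9].[OH:3][CH:2]=[CH2:8]`

Let us put the bond changes on the board. C1-C8 forms, joining the two molecules carbon to carbon. C9-H3 forms as well, and O3-H3 breaks, so H3 leaves the hydroxyl oxygen of one molecule and ends on the methylene carbon of the other. Around these, C2-O3 rises to a double bond, while C8-C2 drops to a single bond and C1-C9 drops to a single bond.

Both reactants are the same molecule, `C=CO`, but we label them differently by their roles. One, `O[CH:1]=[CH2:9]`, takes up the new carbon-carbon bond at C1 and the hydrogen at C9, and it keeps its own hydroxyl group untouched. The other, `[OH:3][CH:2]=[CH2:8]`, offers C8 and gives up H3. The product is `[CH3:9][CH:1](O)[CH2:8][CH:2]=[O:3]`: a methyl group at C9, the hydroxyl-bearing carbon C1, the methylene C8, and an aldehyde at C2.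

Now we trace the reacting atoms around: C1, C9, H3, O3, C2, C8, and back to C1. At the saddle point these form a ring of six atoms.

The saddle point and the minima on both sides of it are optimised at B3LYP-D3(BJ)/def2-SVP; every other level we look at is a single point on those geometries. What we want to know is this: how high is the barrier, and how much does the number move when the level changes?

Here is our convention for the energies: what follows is electronic energy at B3LYP-D3(BJ)/def2-SVP in the gas phase wherever nothing else is named, with each barrier counted from the separated molecules. At the saddle point we then find a barrier in electronic energy above the separated molecules at B3LYP-D3(BJ)/def2-SVP in the gas phase that comes to 17.1 kcal/mol.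

We begin with the level whose name is closest to the geometry's own. There we get a barrier in electronic energy above the separated molecules at B3LYP/def2-SVP//B3LYP-D3(BJ)/def2-SVP in the gas phase that comes to 22.1 kcal/mol. Set against the starting level, going from B3LYP-D3(BJ)/def2-SVP to B3LYP/def2-SVP//B3LYP-D3(BJ)/def2-SVP, in electronic energy in the gas phase, raises the barrier, counted from the separated molecules, by 4.9 kcal/mol.

Next we change both parts of the name. This yields a barrier in electronic energy above the separated molecules at M06-2X/def2-TZVP//B3LYP-D3(BJ)/def2-SVP in the gas phase that comes to 25.1 kcal/mol. As a difference, going from B3LYP-D3(BJ)/def2-SVP to M06-2X/def2-TZVP//B3LYP-D3(BJ)/def2-SVP, in electronic energy in the gas phase, raises the barrier, counted from the separated molecules, by 8.0 kcal/mol.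

One level remains on our board, and it returns a barrier in electronic energy above the separated molecules at ωB97M-V/def2-TZVP//B3LYP-D3(BJ)/def2-SVP in the gas phase that comes to 24.8 kcal/mol. For this final comparison, going from B3LYP-D3(BJ)/def2-SVP to ωB97M-V/def2-TZVP//B3LYP-D3(BJ)/def2-SVP, in electronic energy in the gas phase, raises the barrier, counted from the separated molecules, by 7.6 kcal/mol.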